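Notes to self on `C=[C:8](/[N:5]=[CH:3]\C)[CH2:7][NH2:9]>>[NH:9]=[CH2:7].C=[C:8]=[N:5][CH2:3]C`. Reading the reactant `C=[C:8]([CH2:7][NH2:9])/[N:5]=[CH:3]\C` as drawn: C8 is a vinylic carbon that carries a terminal methylene group, the imine nitrogen N5 and the aminomethyl arm C7 with N9. N5 is double-bonded to C3, and C3 bears a methyl group. H9 sits on the amine nitrogen N9. The products are `[CH2:7]=[NH:9]` and `C=[C:8]=[N:5][CH2:3]C`. Between the two pictures C3-H9 forms, N9-H9 breaks and C7-C8 breaks. C7-N9 rises to a double bond, C8-N5 rises to a double bond, and C3-N5 drops to a single bond. The reacting atoms H9, N9, C7, C8, N5 and C3 close a ring of six at the transition state.

What would one expect with no numbers at hand? The forecaster reasoned that related fragmentations of this ring type give a baseline for the barrier, and that several penalties should be added here. It thought that the carbon of an imine should be a reluctant taker of hydrogen. It reasoned that an amine should be a poor giver of hydrogen. It argued that cutting a bond to a vinylic carbon, which would have to rehybridise, should be costly. The forecaster pictured a late saddle point, so it expected C7-C8 to be strongly stretched there. It expected H9 to sit roughly between its two partners, with N9-H9 stretched somewhat beyond that. The forecaster also argued that the lone pair on N9 should push into the growing double bond to C7 and help expel C8, so it expected the carbon-carbon cleavage to be further along than the loss of N9-H9.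

The energies are electronic energies at B3LYP-D3/TZVP in the gas phase, each side as the set optimised it, each molecule on its own: the energies and the saddle point come from the RGD1 data set, which assigned the saddle point to this reaction with a trained classifier and reports no path followed from it at a DFT level. Ours are the bond orders (Wiberg, IAO basis) and the IAO charges, at B3LYP-D3(BJ)/def2-SVP on the set's geometries.

How long are the three bonds in the ring? The optimised saddle point has lengths of 1.37 Å for C3-H9 and 1.28 Å for N9-H9 and 2.19 Å for C7-C8 at the transition state. For the amine hydrogen, the forecast of 1.35 Å for N9-H9 was 0.07 Å too long, which counts as a hit. On the heavy-atom cleavage: the forecast of 2.15 Å for C7-C8 was 0.04 Å too short, which counts as a hit.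

How far has each bond come? In shares of bond order, C7-C8 has made 65% of its change in bond order, and N9-H9 has made 49% of its change in bond order. The blind forecast that C7-C8 would be further along than N9-H9 at the transition state holds: C7-C8 is further along than N9-H9 at the transition state. For the new bond, C3-H9 has made 45% of its change in bond order at the transition state. Where the saddle point stands overall: on average the three forming and breaking bonds stand at 53% of their change in bond order, and this is a central transition state.

Now the energies. The calculation finds a 55.1 kcal/mol barrier above the reactant. Against that number, the blind forecast of 58.0 kcal/mol for the barrier was 2.9 kcal/mol too high. Comparing the two sides gives a reaction energy that comes to 26.6 kcal/mol. The way back from methanimine and the ketenimine has a reverse barrier of 28.4 kcal/mol above the separate products.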